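At the reactant end of the path, before any bond has started to change, the two partners are still the molecules of the drawing: the carbodiimide `C[N:6]=[C:3]=Nc1cc(F)cc(F)c1` and the carboxylic acid `C[C:4](=[O:5])[OH:7]`. The reaction as drawn runs `C[N:6]=[C:3]=Nc1cc(F)cc(F)c1.C[C:4](=[O:5])[OH:7]>>C[NH:6]/[C:3](=N/c1cc(F)cc(F)c1)[O:5][C:4](C)=[O:7]`. As drawn, from left to right, this step is an addition of a carboxylic acid to a carbodiimide over a ring of six, giving the O-acylisourea.

Take the carbodiimide. Its central carbon, C3, has exactly two neighbours, both nitrogen, each joined to it by a double bond. One of them, N6, bears a methyl group. The other bears a phenyl ring with two fluorine atoms, each meta to the ring carbon attached to that nitrogen. This second nitrogen carries no label, and in the drawing it keeps both its aryl group and its double bond to C3 from one side of the arrow to the other.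

Now the acid. Its carbon C4 bears a methyl group, the doubly bonded oxygen O5 and the hydroxyl oxygen O7, and O7 holds the hydrogen H7.

Two bonds form and one breaks. N6-H7 forms, C3-O5 forms, and O7-H7 breaks. The hydrogen H7 leaves the oxygen of the acid and ends on the nitrogen that bears the methyl group, while the other oxygen of the acid ends on C3. Beyond these, the drawing changes three bond orders along the same atoms. N6-C3 drops to a single bond. O5-C4 drops to a single bond. C4-O7 rises to a double bond. The two oxygen atoms of the acid thereby exchange their roles: O5 becomes the link between C3 and C4, and O7 becomes the doubly bonded oxygen on C4.

The product is `C[NH:6]/[C:3](=N/c1cc(F)cc(F)c1)[O:5][C:4](C)=[O:7]`. In it, C3 has three neighbours: N6, O5 and the nitrogen with the aryl group. N6 carries its methyl group, the former H7 and C3. C4 carries its methyl group, O7 and O5.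

Of the atoms that react, N6 and C4 each bear a methyl group. C3 bears neither a methyl nor an aryl group directly: the aryl group with its two fluorine atoms stands one nitrogen away from it. Every species as drawn is neutral, with no formal charge on any atom.

Energies are electronic, at B3LYP-D3(BJ)/def2-SVP in the gas phase, counted from the complex of the two partners; how far a bond has come means the share made of its change in Wiberg bond order between the path's two ends. 14.9 kcal/mol up to the saddle point, -9.3 kcal/mol from end to end of the path. The saddle point has N6-H7 at 1.23 Å (bond order 0.48), C3-O5 at 2.04 Å (bond order 0.26) and O7-H7 at 1.25 Å (bond order 0.39). At the saddle point the three forming and breaking bonds have come 44% of their way on the mean; its class, 47 steps computed alike, has a median of 48%, with eight of ten from 43% to 51%: this step lies at the lower edge of that span, within a point of its end. Halved at the median of their reaction energies, -5.9 kcal/mol, these steps show a median of 47% at the saddle points of the more downhill half and of 50% in the other half: in this class the bonds have come less far at the saddle points of the more downhill steps; this step is of the more downhill half. Its class beside two others computed alike, in the order of their median reaction energies; each gives that median and the median of how far the bonds have come at the saddle points: 101 steps of the kind a gas-phase shift of a hydrogen from oxygen to silicon within the Lewis adduct of a silylene with a single water or alcohol molecule, the second half of the insertion into the O-H bond: -55.2 kcal/mol, 60%; 2,211 steps of the kind a Claisen-type [3,3]-sigmatropic rearrangement of an allyl vinyl or allyl aryl ether, sulfide or amine: -16.3 kcal/mol, 44%; this step's own class, 47 steps: -5.9 kcal/mol, 48%. Eight of ten or more of the steps of this step's class keep within 5 points of its median; allow for as much on a next step of the class; less far the more downhill that next step is.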